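`COC(=O)C[N+:6](=[CH2:8])[O-:7].C[C:3]([N+](=O)[O-])=[CH2:5]`

Which bonds have to be made and broken among C8, C5, O7 and C3 can be read from the labelled reaction: `COC(=O)C[N+:6](=[CH2:8])[O-:7].C[C:3]([N+](=O)[O-])=[CH2:5]>>COC(=O)C[N:6]1[CH2:8][CH2:5][C@:3](C)([N+](=O)[O-])[O:7]1`. The step drawn here, read from left to right, is a 1,3-dipolar cycloaddition of a nitrone to an alkene.

Two new bonds have to be made: C8-C5 joins carbon to carbon, and O7-C3 joins oxygen to carbon. As drawn, nothing comes apart completely: C8-N6 drops to a single bond, and C5-C3 drops to a single bond. The first molecule, `[CH2:8]=[N+:6]([O-:7])CC(=O)OC`, is the nitrone. Its nitrogen, N6, carries the positive charge and three groups: the methylene carbon C8 on a double bond, O7 on a single bond with the negative charge, and a methylene group linked to a methyl ester. The second molecule, `[CH2:5]=[C:3](C)[N+](=O)[O-]`, is the alkene. C3 carries a methyl group and a nitro group and is double-bonded to C5, a methylene end with two hydrogens. The two ends of the nitrone, C8 and O7, are paired with the two alkene carbons in one set way: methylene carbon to methylene carbon, C8 to C5, and oxygen to the substituted carbon, O7 to C3. In the calculation the saddle point is endo, and there the reacting atoms form a ring of five atoms. The product has a new saturated ring of five atoms, running N6, C8, C5, C3, O7, and the formal charges on N6 and O7 are gone. C3 now bears the methyl group, the nitro group, O7 and C5, and is drawn with one configuration; N6 keeps its ester side chain.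

On geometries from B3LYP-D3(BJ)/def2-SVP throughout: electronic energies in the gas phase, with barriers from the complex of the two partners. The barriers here count from the complex to which the two molecules first bind: at B3LYP-D3(BJ)/def2-SVP it lies 12.8 kcal/mol below them, and from them the barrier would read -4.9 kcal/mol, a negative number. The depth of the complex is no sharp number here: in a double-zeta basis close partners borrow each other's basis functions, and that lowers both the complex and the transition state by a few kcal/mol against the separated molecules. At B3LYP-D3(BJ)/def2-SVP this step's barrier is 7.9 kcal/mol, at B3LYP-D3(BJ)/def2-TZVP 10.6 kcal/mol: a move by +2.7 kcal/mol. The class's own record, 386 steps computed alike: a median move of +2.5 kcal/mol, eight of ten from +1.7 kcal/mol to +3.1 kcal/mol: this step lies inside that span. A next step of this class computed alike: its barrier at B3LYP-D3(BJ)/def2-SVP plus the class's median, give or take 0.8 kcal/mol, is what to expect at B3LYP-D3(BJ)/def2-TZVP: it held in eight of ten or more of these steps. This step's own sum, 10.4 kcal/mol, misses its barrier at B3LYP-D3(BJ)/def2-TZVP by 0.2 kcal/mol: within the allowance; with nothing added the two barriers lie 2.7 kcal/mol apart; this step is one of the 386 steps counted.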